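What the forecaster could see was a pair of structures and the list of bonds that change, together with the method and the medium of the calculation and what was being asked. What it could not see was any number from that calculation. The step is drawn as `C[B:1](C)[CH2:9][C:5](c1cccc(C#N)c1)=[O:4]>>C[B:1](C)[O:4][C:5](c1cccc(C#N)c1)=[CH2:9]`.

The step drawn here, read from left to right, is a 1,3-shift of boron from carbon to oxygen in an alpha-boryl ketone.

What do the structures say by themselves? On the left, B1 carries two methyl groups and is bonded to C9, the methylene carbon next to the carbonyl carbon C5. O4 is the carbonyl oxygen, and C5 also bears a benzene ring with a cyano group in the meta position. On the right, B1 is bonded to O4, and C5 and C9 are joined by a double bond. B1-O4 forms and B1-C9 breaks. C9-C5 rises to a double bond, and C5-O4 drops to a single bond.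

How high should such a step be? The forecaster reasoned that a concerted shift would force poor overlap at the breaking and forming bonds at once. It reasoned that the two methyl groups would weaken the Lewis acidity of B1 and raise the barrier slightly. The forecaster argued that the meta cyano group would draw electron density from the carbonyl and that O4 would then be a weaker donor toward boron. That should add a little more to the barrier. The forecaster guessed one figure for the barrier from these points.

What should the saddle point look like? The forecaster expected B1-C9 to be stretched there. It expected B1-O4 to remain clearly longer than in the product. The forecaster guessed a length for each of the two bonds. The forecaster thought that the geometry would develop both partial bonds to a comparable degree. It concluded that the transition state would be central.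

Now the calculation, and the height of the step comes first. For all that follows, unless something else is named, an energy here is an electronic energy at M06-2X/def2-TZVP on geometries from B3LYP-D3(BJ)/def2-SVP in the gas phase, and a barrier is counted from the reactant at its lowest located minimum. The climb from the boron-carbon structure comes to a barrier of 8.8 kcal/mol in electronic energy above the reactant at its lowest located minimum at M06-2X/def2-TZVP//B3LYP-D3(BJ)/def2-SVP in the gas phase. The blind forecast of 19.0 kcal/mol for the barrier in electronic energy above the reactant at its lowest located minimum at M06-2X/def2-TZVP//B3LYP-D3(BJ)/def2-SVP in the gas phase came out 10.2 kcal/mol too high.

Where does the step end in energy? The two sides are separated by a -18.7 kcal/mol reaction energy in electronic energy between the separate, relaxed molecules of the two sides at M06-2X/def2-TZVP//B3LYP-D3(BJ)/def2-SVP in the gas phase.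

Does anything interrupt the path between its two ends? The path runs in one stage, and its saddle point has a single imaginary frequency of 378i cm-1.

What moves in that vibration? B1-C9 makes up 82% of the stretching of the two forming and breaking bonds in the imaginary mode, and B1-O4 makes up 18% of the stretching of the two forming and breaking bonds in the imaginary mode.

How long are the two bonds at the saddle point? The bond that breaks starts from B1-C9 at 1.60 Å at the reactant end of the path. The optimised saddle point has B1-C9 at 1.88 Å at the transition state. The forecast of 1.95 Å for B1-C9 came out 0.07 Å too long, which counts as a hit.

The bond that forms comes next, with B1-O4 at 1.57 Å. The forecast of 1.75 Å for B1-O4 came out 0.18 Å too long. The path closes with B1-O4 at 1.38 Å at the product end of the path.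

What happens to the charges on the way to the saddle point? Here the charges are IAO charges and the bond orders are of Wiberg's kind, in the IAO basis, at B3LYP-D3(BJ)/def2-SVP. Boron starts with a charge of 0.37 e on B1 at the reactant end of the path and then carries a charge of 0.33 e on B1 at the transition state. The oxygen starts with a charge of -0.41 e on O4 at the reactant end of the path and then carries a charge of -0.36 e on O4 at the transition state. The methylene carbon has a charge of -0.43 e on C9 at the reactant end of the path and then a charge of -0.43 e on C9 at the transition state.

The last question is how far each bond has come at the saddle point. The computed structure there has a B1-O4 bond order of 0.71 and a B1-C9 bond order of 0.55. The two bonds of the carbonyl unit show a C9-C5 bond order of 1.30 and a C5-O4 bond order of 1.32. In terms of progress, B1-O4 has covered 58% of the way to its product bond order, and B1-C9 has covered 42% of the way to its product bond order. The two forming and breaking bonds have made 50% of their change in bond order on average, with a synchronicity of 0.84 at the transition state. As for the position of the saddle point on the path, the blind forecast that the transition state would be central holds: the transition state is central.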